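`CCC[C:1][N:7](C)C.C[SiH3:8]`

C1-Si8 and C1-H8 have to be made and Si8-H8 has to be broken in the reaction as drawn: `CCC[C:1][N:7](C)C.C[SiH3:8]>>CCC[C@H:1]([N:7](C)C)[SiH2:8]C`. As drawn, from left to right, this step is an insertion of a singlet carbene into the Si-H bond of a hydrosilane. The carbene is `CCC[C:1][N:7](C)C`: its carbon C1 has two neighbours, a propyl chain and the nitrogen N7 of a dimethylamino group. The hydrosilane is methylsilane, `C[SiH3:8]`, with silicon Si8 bearing a methyl group and three hydrogens, of which H8 is the one that reacts. The product is a single molecule, `CCC[C@@H:1]([SiH2:8]C)[N:7](C)C`, a tertiary amine in which a methylsilyl group and the former H8 both stand on C1. C1 is the end of each new bond, and Si8 and H8, directly joined on the left, are separated on the right by C1, each bound to that carbon. Four different groups stand on C1 in the product, and C1 is drawn as a stereocentre of one defined configuration. The class is one in which two molecules become one; the two reaction energies told here are taken between the separate, relaxed molecules of the two sides, as the product side's energy less the reactant side's; energies, geometries and harmonic frequencies alike come from B3LYP-D3(BJ)/def2-SVP, gas phase; free energies are for ideal gases at 298.15 K, each species at 1 atm. This step's reaction energy is -54.1 kcal/mol in electronic energy and -37.7 kcal/mol in free energy: a correction of +16.4 kcal/mol. +12.2 kcal/mol is the entropy term by itself: two freely moving molecules have become one, which trades translation and rotation for vibration; the rest of the correction, +4.2 kcal/mol, is zero-point energy and thermal enthalpy. Over all 22,021 computed steps in which two molecules become one, whatever their class, none larger than 28 non-hydrogen atoms, the median correction is +18.1 kcal/mol, four in five from +16.1 kcal/mol to +19.7 kcal/mol; where no class is known, add 18.1 kcal/mol to the electronic reaction energy and keep a margin of 2.0 kcal/mol. The margin is too narrow for some kinds of joining, though, whose correction is only about 15 kcal/mol. Within the class, over 39 counted steps, the correction has its median at +16.8 kcal/mol; +15.1 kcal/mol to +18.3 kcal/mol holds four of five; this step's own correction lies inside that range. On a further step of the class the estimate of the reaction energy in free energy is its electronic reaction energy plus 16.8 kcal/mol, give or take 1.7 kcal/mol (how far that range reaches from its median); both margins are on the correction between the two kinds of energy, neither on the level's own error. The coarser rule, worked on this step, gives -36.0 kcal/mol where the calculation has -37.7 kcal/mol: 1.7 kcal/mol apart, inside the coarser rule's margin of 2.0 kcal/mol. The class's rule, worked likewise: -54.1 kcal/mol plus 16.8 kcal/mol gives -37.3 kcal/mol, 0.4 kcal/mol from the computed -37.7 kcal/mol, inside the class's margin of 1.7 kcal/mol; the nearer estimate is the class's.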